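`C[BH-:7](C)/[O+:1]=[CH:5]/C`

What exactly changes in this boron-oxygen adduct, and how far does the height of its barrier depend on the calculation?

Let us start with what the drawing tells us. Two methyl groups and one hydrogen, H7, sit on boron B7, and the fourth bond of B7 runs to oxygen O1. Next to O1 stands carbon C5, which carries one methyl group and one hydrogen of its own. The step as drawn runs `C[BH-:7](C)/[O+:1]=[CH:5]/C>>C[B:7](C)[O:1][CH2:5]C`. As drawn, from left to right, this step is a hydride shift from boron to carbon in the Lewis adduct of a borane and a carbonyl compound.

Take the reactant on the left slowly. It is a single molecule with two formal charges, a negative one on B7 and a positive one on O1, and these cancel, leaving the molecule neutral overall. O1 is joined to C5 by a double bond and to B7 by a single bond. The chain of B7, O1 and C5 therefore links the atom that holds H7 to the atom that receives it.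

Now, which bonds change? The B7-H7 bond breaks. A new bond, H7-C5, forms. C5-O1 drops to a single bond. The methyl groups on B7 and C5 stay in place as drawn, and each keeps its bond to the same atom.

In the product on the right, every atom is formally neutral. C5 now bears the former H7, its own hydrogen and its methyl group, which makes an ethyl group on O1. O1 bears two single bonds, one to C5 and one to B7, and B7 bears three groups: its two methyl groups and O1.

Both barriers are electronic energies in the gas phase, counted from the reactant at its lowest located minimum, on geometries from B3LYP-D3(BJ)/def2-SVP. At M06-2X/def2-TZVP this step's barrier is 12.0 kcal/mol, at ωB97M-V/def2-TZVP 12.1 kcal/mol: a move by +0.1 kcal/mol. The class's own record, 120 steps computed alike: a median move of 0.0 kcal/mol, eight of ten from -0.3 kcal/mol to +0.4 kcal/mol: this step lies inside that span. A small median move, 0.0 kcal/mol: what counts on a next step of this class computed alike is the allowance, 0.4 kcal/mol around the barrier at M06-2X/def2-TZVP with the median added: it held in eight of ten or more of these steps. For this step too the sum came within the allowance: 12.0 kcal/mol, 0.1 kcal/mol from its barrier at ωB97M-V/def2-TZVP; with nothing added the two barriers lie 0.1 kcal/mol apart; this step is one of the 120 steps counted.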